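Start with what stands at the reacting atoms in the drawing: `C[N-:6][N+:2]#[C:3]c1ccc(F)cc1.N#C[C:1]#[CH:5]>>C[n:6]1[n:2][c:3](-c2ccc(F)cc2)[cH:5][c:1]1C#N`. The left-hand molecule, `C[N-:6][N+:2]#[C:3]c1ccc(F)cc1`, offers a chain of three reacting atoms, N6, N2 and C3. N6 carries a methyl group and the formal negative charge. N2, the middle atom, carries the formal positive charge and no substituent; it is bonded just to N6 and C3, and to C3 by a triple bond as drawn. C3 carries a phenyl ring with a fluorine at the para position. The partner, `N#C[C:1]#[CH:5]`, is a terminal alkyne, with C1 and C5 joined by a triple bond. C5 is the end carbon and carries one hydrogen. C1 carries the cyano group, and neither atom of that group takes part in the bond changes. The product, `C[n:6]1[n:2][c:3](-c2ccc(F)cc2)[cH:5][c:1]1C#N`, is a pyrazole.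

As drawn, from left to right, this step is a 1,3-dipolar cycloaddition of a nitrile imine to an alkyne.

Now the bonds, reading the labels across the arrow. Two new bonds form, C3-C5 and N6-C1. C3, the carbon with the fluorophenyl group, ends up bonded to C5, the carbon with the hydrogen. N6, the nitrogen with the methyl group, ends up bonded to C1, the carbon with the cyano group. Nothing is drawn as breaking: every pair of atoms bonded on the left stays bonded on the right. C3-N2 and C5-C1, both triple as drawn on the left, are ring bonds on the right, and the two nitrogens stay joined in the ring as well. The formal charges on N6 and N2 are gone in the product as drawn.

Walk round the pyrazole and the groups fall into place. The methyl group and the cyano group sit on neighbouring ring atoms, N6 and C1. The fluorophenyl group sits on C3, between N2 and C5, and C5 keeps its hydrogen. At the saddle point the reacting atoms form a ring of five atoms: N6, N2, C3, C5 and C1. How far have C3-C5 and N6-C1 come at that point, and where does that put this step among its like?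

At B3LYP-D3(BJ)/def2-SVP in the gas phase: electronic energies, counted from the complex of the two partners; a bond's progress is the share made of its change in Wiberg bond order between the path's two ends. This step's barrier is 3.6 kcal/mol and its reaction energy -107.6 kcal/mol. At the saddle point C3-C5 measures 2.30 Å (bond order 0.23) and N6-C1 measures 2.59 Å (bond order 0.12). There the two forming bonds have come 12% of their way on the mean; in its class, 149 steps computed alike, the median is 15% and eight of ten lie between 13% and 17%: this step lies at the lower edge of that span, within a point of its end. Of these steps the half with a reaction energy of -107.9 kcal/mol or under has its saddle points at a median of 14%, the other half at 16%: 2 points apart, the more downhill half the less far along, but step by step the tie is weak (a correlation of +0.44 between reaction energy and progress; under +0.50): in this class the two halves do not part clearly; this step is of the less downhill half. Its class beside two others computed alike, in the order of their median reaction energies; each gives that median and the median of how far the bonds have come at the saddle points: this step's own class, 149 steps: -107.9 kcal/mol, 15%; 66 steps of the kind a transfer of two hydrogens from formic acid to a carbonyl group, drawn as one step: -17.7 kcal/mol, 42%; 74 steps of the kind a loss of dinitrogen from a 2,5-disubstituted tetrazole to a nitrile imine: +20.4 kcal/mol, 68%. On a next step of this step's class allow for 2 points to either side of the class's median: eight of ten or more of its steps lie within that.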